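`O=C(Nc1cc(c[c:7]c1OC[CH:1]=[CH2:9])[N+]([O-])=O)c1cc2C(N(C(c2cc1)=O)Cc1ccccc1)=O`

Student: How hard is it for the radical carbon C7 to bond to the allyl group in this molecule?

Tutor: How close must C9 come to C7 at the transition state, and what does reaching it cost? Begin with the drawing: `O=C(Nc1cc(c[c:7]c1OC[CH:1]=[CH2:9])[N+]([O-])=O)c1cc2C(N(C(c2cc1)=O)Cc1ccccc1)=O>>c1cccc(c1)CN1C(=O)c2c(ccc(C(Nc3cc(c[c:7]4c3OC[CH:1][CH2:9]4)[N+]([O-])=O)=O)c2)C1=O`. Read left to right, the step is a six-membered ring closure by an aryl radical on an allyl group.

Read the reactant around C7, the ring carbon that carries the radical. One neighbour of C7 is a ring carbon bearing an oxygen. That oxygen leads through a methylene group to C1, and C1 is double-bonded to the terminal carbon C9. The nitro group and the amide nitrogen sit on other ring carbons, away from the reacting atoms. One bond forms, C9-C7, and C9-C1 turns into a single bond. In the product, the radical sits on C1.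

Two questions are open. How far apart are C9 and C7 in the transition structure? How much has the double bond between C9 and C1 stretched there?

The double bond shows a C9-C1 separation of 1.32 Å in the path's first minimum. For the new bond and the old one, the computation shows C9-C7 measuring 2.33 Å at the transition state, beside C9-C1 at 1.35 Å in the transition structure. The closed ring shows C9-C7 measuring 1.51 Å at the product end, beside a C9-C1 distance of 1.48 Å at the path's product end.

Now the cost. For the energies, note that values are gas-phase free energy (low modes after Grimme, 1 atm and 298 K), measured from the minimum at the start of the path. Both geometries and energies are those of a neural network potential named OrbMol v2. The calculation finds a 6.3 kcal/mol barrier for this closure. And where does the step lie overall? Its balance is a reaction energy of -38.1 kcal/mol, between the path's two minima. The path was traced from a single initial conformer. The potential was trained to match ωB97M-V/def2-TZVPD.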